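Question: the allyl vinyl ether `Oc1ccc(/[CH:3]=[CH:7]\[O:1][CH2:6][CH:4]=[CH2:2])cc1` can rearrange to the aldehyde `C=CC[C@@H](C=O)c1ccc(O)cc1` through a boat or a chair transition state; which of the two paths has which barrier, and in what do the two saddle points differ?

Start with the drawn structures. C3 is one end of the vinyl ether double bond and carries the ring with the hydroxyl group in the para position. C7 is the other end and is bonded to O1. O1 is tied to the methylene carbon C6, and the allyl part runs on through C4 to the terminal methylene carbon C2. C2, C4 and C6 bear nothing but hydrogen. The whole change reads `Oc1ccc(/[CH:3]=[CH:7]\[O:1][CH2:6][CH:4]=[CH2:2])cc1>>Oc1ccc([C@@H:3]([CH2:2][CH:4]=[CH2:6])[CH:7]=[O:1])cc1`. C3-C2 forms and O1-C6 breaks. C7-O1 rises to a double bond, and so does C6-C4. C3-C7 drops to a single bond, and so does C4-C2. Both paths change these same bonds and give the same product. In both, the reacting atoms form a ring of six atoms at the transition state, and the paths go by the shape of that ring: boat and chair.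

The forecaster reasoned that the two shapes would differ only in how the six atoms are arranged. It reasoned that the chair would keep the two partial pi systems staggered and that the boat would eclipse the forming and breaking bonds. The forecaster thought that the boat would also bring the groups on C3 closer to the hydrogens on C6. The aryl group was thought to lose part of its conjugation in either shape, so it should shift both barriers alike. The forecaster expected that the chair path would have the lower barrier, by a margin that should be usual for an ether with one substituent.

For what comes next, energies are given in electronic energy at ωB97M-V/def2-TZVP//B3LYP-D3(BJ)/def2-SVP in the gas phase, unless something else is named, and a barrier is counted from the reactant at its lowest located minimum. On the order of the two barriers, the blind forecast that the chair path would have the lower barrier holds: the barrier in electronic energy above the reactant at its lowest located minimum at ωB97M-V/def2-TZVP//B3LYP-D3(BJ)/def2-SVP in the gas phase on the chair path, 31.2 kcal/mol, is lower than that on the boat path, 35.3 kcal/mol. Set against each other, the barrier in electronic energy above the reactant at its lowest located minimum at ωB97M-V/def2-TZVP//B3LYP-D3(BJ)/def2-SVP in the gas phase of the boat path lies 4.1 kcal/mol above that of the chair path. The blind forecast of 5.5 kcal/mol for the gap by which the chair path would lie below the other, both barriers taken in electronic energy above the reactant at its lowest located minimum at ωB97M-V/def2-TZVP//B3LYP-D3(BJ)/def2-SVP in the gas phase, came out 1.4 kcal/mol too large, which counts as a hit. The calculation's verdict is that the chair path is favoured over the boat path, of the paths computed.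

Now the product side: the reaction energy in electronic energy between the separate, relaxed molecules of the two sides at ωB97M-V/def2-TZVP//B3LYP-D3(BJ)/def2-SVP in the gas phase on the chair path, -16.5 kcal/mol, and that on the boat path, -16.8 kcal/mol, are about the same.

What sets the saddle points apart? A word on terms: by bond order is meant the Wiberg bond order in the IAO basis, by charge the IAO charge, at B3LYP-D3(BJ)/def2-SVP. As to the place of each saddle point along its path, the transition state is central in both paths. Within the boat, O1-C6 is further along than C3-C2 at the boat transition state. Within the chair, O1-C6 is further along than C3-C2 at the chair transition state. For the breaking bond, the share of its change in bond order that O1-C6 has made at the boat transition state, 68%, is larger than that at the chair transition state, 61%. In the remaining quantities, the two paths are about the same in the share of its change in bond order that C3-C2 has made, the charge on C3, the charge on O1, the charge on C6 and the charge on C2, all at the transition state. The geometry's own method gives the barriers once again: the barrier in electronic energy above the reactant at its lowest located minimum at B3LYP-D3(BJ)/def2-SVP in the gas phase on the boat path, 27.7 kcal/mol, is higher than that on the chair path, 24.7 kcal/mol.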